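Notes to self: one saddle point, several numbers that all get called the barrier. Start from the drawing: `C=CC[N:7]=[N+:9]=[N-:5].C[C:1]#[CH:8]>>C=CC[n:7]1[n:9][n:5][cH:8][c:1]1C`. N7, at one end of the azide chain, bears the allyl group. N9 stands in the middle with the formal plus charge, and N5, at the other end, carries the formal minus charge and is bonded to N9 alone. On the alkyne, C1 bears the methyl group and C8 bears a hydrogen. Reading across the arrow, N7-C1 forms and N5-C8 forms, so the nitrogen with the allyl group ends up next to the carbon with the methyl group. The product holds a ring of five atoms, with N7 joined to N9, N9 to N5, N5 to C8, C8 to C1 and C1 back to N7. The alkene at the far end of the allyl group is drawn the same on both sides.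

As drawn, from left to right, this step is a 1,3-dipolar cycloaddition of an azide to an alkyne.

Open questions. How high is the climb to the saddle point? From which starting point is it counted, and how far does that choice move the number? How much does the number depend on the level of theory, with the structures held? And what does a surrounding medium do to it?

Unless something else is named, barriers are counted from the separated molecules and given in electronic energy, in the gas phase, at ωB97M-V/def2-TZVP//B3LYP-D3(BJ)/def2-SVP. On that footing the step has a 19.8 kcal/mol barrier in electronic energy above the separated molecules at ωB97M-V/def2-TZVP//B3LYP-D3(BJ)/def2-SVP in the gas phase.

The separated molecules are one zero. The other is the complex of the two partners, the minimum at the reactant end of the path. The same saddle point has a 23.2 kcal/mol barrier in electronic energy above the complex of the two partners at ωB97M-V/def2-TZVP//B3LYP-D3(BJ)/def2-SVP in the gas phase. How far apart do the two zeros lie at the level that produced the geometries? Counted from the complex of the two partners the barrier in electronic energy at B3LYP-D3(BJ)/def2-SVP in the gas phase is 5.0 kcal/mol higher than counted from the separated molecules. One caution: in a basis of this size each partner borrows the other's basis functions once the two are close, which lowers the complex and the transition state by a few kcal/mol against the separated molecules (basis-set superposition).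

On to the level of theory, with the zero back at the separated molecules. Keeping the structures of the saddle point and of the minima on both sides as B3LYP-D3(BJ)/def2-SVP gave them, the barrier in electronic energy above the separated molecules in the gas phase is 13.7 kcal/mol at B3LYP-D3(BJ)/def2-SVP, 19.5 kcal/mol at M06-2X/6-311+G(d,p), 17.4 kcal/mol at ωB97X-D/def2-SVP, 21.7 kcal/mol at ωB97X-D/def2-TZVP and 19.8 kcal/mol at ωB97M-V/def2-TZVP. Now each shift against the level that made the geometries. In electronic energy in the gas phase, the change from B3LYP-D3(BJ)/def2-SVP to M06-2X/6-311+G(d,p)//B3LYP-D3(BJ)/def2-SVP raises the barrier, counted from the separated molecules, by 5.8 kcal/mol. Next, in electronic energy in the gas phase, the change from B3LYP-D3(BJ)/def2-SVP to ωB97X-D/def2-SVP//B3LYP-D3(BJ)/def2-SVP raises the barrier, counted from the separated molecules, by 3.7 kcal/mol. Then, in electronic energy in the gas phase, the change from B3LYP-D3(BJ)/def2-SVP to ωB97X-D/def2-TZVP//B3LYP-D3(BJ)/def2-SVP raises the barrier, counted from the separated molecules, by 8.0 kcal/mol.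

Last, the medium: what happens to the barrier once a continuum surrounds the molecules? The barrier, counted from the separated molecules, rises by 1.9 kcal/mol on the way from the gas phase into a conductor-like polarizable continuum model of acetonitrile, at B3LYP-D3(BJ)/def2-SVP, in electronic energy. With the other model of the same solvent, the barrier, counted from the separated molecules, moves by 0.6 kcal/mol on the way from the gas phase into the SMD (solvation model based on density) continuum model of acetonitrile, at B3LYP-D3(BJ)/def2-SVP, in electronic energy: the two values count as about the same. Turning to the second solvent, the barrier, counted from the separated molecules, rises by 1.1 kcal/mol on the way from the gas phase into a conductor-like polarizable continuum model of toluene, at B3LYP-D3(BJ)/def2-SVP, in electronic energy. With its other model, the barrier, counted from the separated molecules, moves by 0.2 kcal/mol on the way from the gas phase into the SMD (solvation model based on density) continuum model of toluene, at B3LYP-D3(BJ)/def2-SVP, in electronic energy: the two values count as about the same.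

Where does the step lead? The path has a -70.1 kcal/mol reaction energy in electronic energy between the minima at the two ends of the path at B3LYP-D3(BJ)/def2-SVP in the gas phase. It also has a -71.4 kcal/mol reaction energy in electronic energy between the minima at the two ends of the path at ωB97M-V/def2-TZVP//B3LYP-D3(BJ)/def2-SVP in the gas phase.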